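Which bonds have to be made and which broken in `CC(=O)c1cccc(-[n:8]2[n:2][c:7](C)[o:1][c:5]2=O)c1>>CC(=O)c1cccc([N-:8][N+:2]#[C:7]C)c1.O=[C:5]=[O:1]`? The step drawn here, read from left to right, is a loss of carbon dioxide from a 1,3,4-oxadiazol-2(3H)-one to a nitrile imine.

Two bonds break, C7-O1 and N8-C5. Between atoms that were apart, the drawn step makes no bond. Both breaking bonds lie in one five-membered ring, whose atoms run N8, N2, C7, O1, C5 and back to N8. The two breaks cut that ring into two pieces: O1 and C5 on one side, N8, N2 and C7 on the other.

What does the reactant carry at these atoms? N8 is the ring nitrogen with the aryl substituent: it is bonded to N2, to C5 and to a carbon of a benzene ring. N2 bears no substituent and is joined only to N8 and C7. C7 bears a methyl group and stands between N2 and O1. O1 is the ring oxygen that links C7 and C5. C5 is the ring carbonyl carbon: it bears an exocyclic oxygen by a double bond, beside its bonds to O1 and N8.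

What lies beyond the reacting atoms? The benzene ring bears an acetyl group meta to N8, with one ring carbon between the two substituted carbons. The benzene ring and the acetyl group appear unchanged on the right of the arrow.

What is new on the right? Two molecules stand there in place of the ring. C5 now bears two oxygens, O1 and the former exocyclic one, each by a double bond: this is carbon dioxide. C7-N2 is drawn as a triple bond, and C7 bears the methyl group beside it. N2 carries a formal positive charge, and N8, bonded to N2 and the aryl carbon, a formal negative charge.

On geometries from B3LYP-D3(BJ)/def2-SVP throughout: electronic energies in the gas phase, with barriers from the reactant at its lowest located minimum. This step's barrier reads 58.3 kcal/mol at M06-2X/def2-TZVP and 59.0 kcal/mol at ωB97M-V/def2-TZVP, a move by +0.7 kcal/mol. The 35 steps of its class computed alike show +0.7 kcal/mol in the median for that change, eight of ten between +0.5 kcal/mol and +1.4 kcal/mol: this step lies inside that span. What to allow for on a next step of this class computed alike: 0.7 kcal/mol around the barrier at M06-2X/def2-TZVP with the class's median added, as in eight of ten or more of these steps. On this step itself 58.3 kcal/mol with the median added gives 59.0 kcal/mol, 0.0 kcal/mol from the 59.0 kcal/mol at ωB97M-V/def2-TZVP: within that allowance.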